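The bonds to be made and broken can be read off `CN(C)C(=O)[CH-:5][S@+:9](C)[CH2:8][CH:2]=[CH2:7]>>CN(C)C(=O)[C@H:5]([CH2:7][CH:2]=[CH2:8])[S:9]C`: C7-C5 forms and C8-S9 breaks. As drawn, from left to right, this step is a [2,3]-sigmatropic rearrangement of an allylic sulfonium or ammonium ylide.

What does the reactant hold at the sulfur and at its neighbouring carbon? It is a neutral molecule with two formal charges on adjacent atoms: S9 is positive and C5 is negative. S9 carries three carbon groups, namely a methyl group, C5 and the methylene C8, and it is a stereocentre as drawn. C5 carries one hydrogen and the carbonyl carbon of a dimethylamide group.

What stands at the other end of the breaking bond? C8 is the methylene of an allyl group. It is joined to C2, a carbon with one hydrogen, and C2 is double-bonded to C7, a terminal methylene. Along the chain, C5 and C7 are separated by S9, C8 and C2, and C7 is the atom that bonds to C5.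

What happens inside the allyl group? C2-C8 rises to a double bond and C7-C2 drops to a single bond.

Which groups stay where they are? The methyl group stays on S9, S9 stays on C5, and the dimethylamide group stays on C5.

What is new in the product? C5 now bears four different groups: its hydrogen, the dimethylamide group, S9, and C7 through the new bond, and it is the stereocentre as drawn. S9 is a neutral sulfur with two carbon groups, and the formal charges are gone. The allyl group is attached through C7, and C8 is its terminal methylene.

Gas phase, electronic energies, barriers from the reactant at its lowest located minimum; the geometries come from B3LYP-D3(BJ)/def2-SVP. This step's barrier reads 13.0 kcal/mol at M06-2X/def2-TZVP and 14.1 kcal/mol at ωB97M-V/def2-TZVP, a move by +1.1 kcal/mol. Its class, 31 steps computed alike, has a median of +1.0 kcal/mol for that change, with eight of ten from +0.5 kcal/mol to +1.5 kcal/mol: this step lies inside that span. What to allow for on a next step of this class computed alike: 0.5 kcal/mol around the barrier at M06-2X/def2-TZVP with the class's median added, as in eight of ten or more of these steps. For this step too the sum came within the allowance: 14.0 kcal/mol, 0.1 kcal/mol from its barrier at ωB97M-V/def2-TZVP; without the median added the miss is 1.1 kcal/mol; this step is itself among the 31 steps counted.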